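The reactant `CC(=O)O/[CH:1]=[CH:9]/[O:4][CH2:6][CH:2]=[CH2:7]` is an allyl vinyl ether. O4 links the allylic methylene C6 to the vinyl carbon C9. The far vinyl carbon, C1, bears an acetoxy group, and the allyl part ends in the unsubstituted methylene C7. Both double bonds are drawn between carbons that carry hydrogen, and the acetoxy group is the one substituent on the reacting chain.

In the product `CC(=O)O[C@H:1]([CH2:7][CH:2]=[CH2:6])[CH:9]=[O:4]` C1 is joined to C7, and O4 belongs to an aldehyde at C9. Reading one structure against the other, C1-C7 forms and O4-C6 breaks. C9-O4 rises to a double bond and C1-C9 drops to a single bond. On the allyl side, C6-C2 rises to a double bond and C2-C7 drops to a single bond. C1 becomes a stereocentre that holds the acetoxy group, the aldehyde and the new allyl chain. At the saddle point the reacting atoms form a ring of six atoms, and the optimised structure has it as a boat.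

The structures leave the energies open. How high is the barrier of this step, and how does the number differ when other levels are applied to the same stationary points? For what comes next, the level is B3LYP-D3(BJ)/def2-SVP in the gas phase and the energies are given in electronic energy, unless something else is named; a barrier is counted from the reactant at its lowest located minimum. The geometry's own level returns a 28.1 kcal/mol barrier in electronic energy above the reactant at its lowest located minimum at B3LYP-D3(BJ)/def2-SVP in the gas phase, and the step ends with a -19.8 kcal/mol reaction energy in electronic energy between the separate, relaxed molecules of the two sides at B3LYP-D3(BJ)/def2-SVP in the gas phase.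

The other two levels enter as single points on the optimised saddle point and minima. The first of them yields a 29.1 kcal/mol barrier in electronic energy above the reactant at its lowest located minimum at B3LYP/6-31G(d)//B3LYP-D3(BJ)/def2-SVP in the gas phase. As for the shift, set against B3LYP-D3(BJ)/def2-SVP, B3LYP/6-31G(d)//B3LYP-D3(BJ)/def2-SVP moves the barrier, counted from the reactant at its lowest located minimum, by 1.0 kcal/mol, which counts as about the same, both in electronic energy in the gas phase. For the reaction as a whole the same treatment has a -19.1 kcal/mol reaction energy in electronic energy between the separate, relaxed molecules of the two sides at B3LYP/6-31G(d)//B3LYP-D3(BJ)/def2-SVP in the gas phase.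

What does the remaining level give? Here the single points lead to a 35.4 kcal/mol barrier in electronic energy above the reactant at its lowest located minimum at M06-2X/def2-TZVP//B3LYP-D3(BJ)/def2-SVP in the gas phase, beside a -18.5 kcal/mol reaction energy in electronic energy between the separate, relaxed molecules of the two sides at M06-2X/def2-TZVP//B3LYP-D3(BJ)/def2-SVP in the gas phase. For the barrier, set against B3LYP-D3(BJ)/def2-SVP, M06-2X/def2-TZVP//B3LYP-D3(BJ)/def2-SVP raises the barrier, counted from the reactant at its lowest located minimum, by 7.3 kcal/mol, both in electronic energy in the gas phase.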